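`[Cu:2]<-1(<-[CH2:5]=[CH:1]1COC(c1cnc(cn1)Cl)=O)([B:3]1OC(C)(C)C(C)(C)O1)<-[C:4]1N(C=CN1c1c(C)cc(cc1C)C)c1c(cc(cc1C)C)C`

Some parts stay the same across this step: C4 stays on Cu2, the pinacol ring stays whole on B3, and the chloropyrazine ester stays at the end of the chain on C1. The start is a copper boryl complex that holds an allyl ester by its alkene, and the step reads `[Cu:2]<-1(<-[CH2:5]=[CH:1]1COC(c1cnc(cn1)Cl)=O)([B:3]1OC(C)(C)C(C)(C)O1)<-[C:4]1N(C=CN1c1c(C)cc(cc1C)C)c1c(cc(cc1C)C)C>>[Cu:2](<-[C:4]1N(c2c(cc(C)cc2C)C)C=CN1c1c(cc(C)cc1C)C)[C@H:1]([CH2:5][B:3]1OC(C(C)(C)O1)(C)C)COC(=O)c1cnc(cn1)Cl`. What happens here is the shift of a boryl group from copper to the end carbon of a bound alkene. An arrow in the drawing marks a ligand atom that lends electrons to the metal, and arrows from neighbouring carbons stand together for one side-on hold. Here C1 and C5 together make that side-on hold on Cu2. A neural network potential named OrbMol v2 gave both geometries and energies; OrbMol v2 imitates ωB97M-V/def2-TZVPD, and a small network trained at this level on like steps corrected energies and geometries alike. Now read the metal at the start: Cu2 carries the alkene, B3 and C4. The ligands on Cu2 at the start include a dimesityl imidazolylidene carbene. B3 sits in its pinacol ring through both oxygens, and C1 carries the methylene group that leads to the ester. As the drawing has it, C5-B3 forms, and Cu2-B3 and Cu2-C5 break. In the end form, Cu2 carries C1 and C4, B3 sits on C5, and C1 has a drawn configuration.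

The drawing leaves several things open. Which carbon takes boron is drawn, but what of the opposite placement? The direction of addition was set by the drawing and not found by the calculation, and the direction with Cu2 on C5 is not part of this account. Has Cu2 let go of B3 by the transition state? Cu2-B3 goes from 2.04 Å in the first minimum to 2.08 Å at the saddle point. Has Cu2 let go of C5 by then, and when does that contact end? Cu2-C5 goes from 2.00 Å in the first minimum to 1.99 Å at the saddle and to 3.02 Å in the second minimum. Does C1-C5 keep the length of an alkene bond along the way? C1-C5 is 1.39 Å in the first minimum, 1.49 Å at the saddle point and 1.55 Å in the second minimum. How does the contact between Cu2 and C1 respond as the alkene hold gives way? At the saddle point Cu2-C1 is 2.02 Å; it is 2.09 Å in the first minimum and 1.96 Å in the second minimum. Does the carbene contact respond as well? Cu2-C4 stands at 1.90 Å at the saddle, against 1.95 Å in the first minimum and 1.93 Å in the second minimum. How long is the new bond once it is made? In the second minimum C5-B3 stands at 1.56 Å. The saddle-point length of C5-B3 is left out, as the method fixes it less well.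

What remains is the cost of the step and where it ends. The measure is gas-phase electronic energy, from the starting form. The step takes a climb of 11.5 kcal/mol to the saddle point. A single starting conformer lies behind the barrier. The step ends 21.6 kcal/mol below its start, leaving 33.1 kcal/mol for the reverse step. The complex was treated as a singlet throughout. No other reactive group of the molecule was tried. This is a single step of the cycle, from a complex taken as already formed.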